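`COC(OC)[C:8](/[CH:9]=[CH:7]\[CH:3]=[CH2:6])=[O:2]`

C6-O2 has to be made, and C3-C7, C9-C8, C6-C3, C7-C9 and C8-O2 have to change their order in `COC(OC)[C:8](/[CH:9]=[CH:7]\[CH:3]=[CH2:6])=[O:2]>>COC(OC)[C:8]1=[CH:9][CH:7]=[CH:3][CH2:6][O:2]1`. The step drawn here, read from left to right, is a 6 pi electrocyclic ring closure.

What is the starting molecule? The reactant `[CH2:6]=[CH:3]/[CH:7]=[CH:9]\[C:8](=[O:2])C(OC)OC` is an open chain whose backbone runs O2, C8, C9, C7, C3, C6, with three double bonds alternating with two single bonds. O2 is the carbonyl oxygen of a ketone, double-bonded to C8.

What sits at the reacting atoms? C8 bears O2, C9 and a dimethoxymethyl group, joined through that group's central carbon. C9 and C7 each carry one hydrogen and share a double bond, with C8 and C3 drawn on the same side of it. C3 carries one hydrogen and is double-bonded to C6, a methylene end with two hydrogens. The two ends of the backbone are therefore O2 and C6.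

What happens to each bond? C6-O2 forms and closes the chain on itself. C8-O2 drops to a single bond, and C9-C8 rises to a double bond. C7-C9 drops to a single bond, and C3-C7 rises to a double bond. C6-C3 drops to a single bond. No hydrogen changes its atom, and the two methoxy groups keep their bonds.

What is new in the product? `COC(OC)[C:8]1=[CH:9][CH:7]=[CH:3][CH2:6][O:2]1` holds a six-membered ring with one oxygen in it, O2, which now links C8 and C6. C6 is a methylene group bonded to that oxygen, and the dimethoxymethyl group stands on a ring carbon of a double bond.

Barriers from the reactant at its lowest located minimum, in electronic energy, in the gas phase, on geometries optimised at B3LYP-D3(BJ)/def2-SVP. Between B3LYP-D3(BJ)/def2-SVP and ωB97M-V/def2-TZVP this step's barrier moves by +1.0 kcal/mol: from 21.2 kcal/mol to 22.2 kcal/mol. The 171 steps of its class computed alike show +1.8 kcal/mol in the median for that change, eight of ten between +1.0 kcal/mol and +3.1 kcal/mol: this step lies at the lower edge of that span. Add the class's median to a barrier at B3LYP-D3(BJ)/def2-SVP: in eight of ten or more of these steps the sum lay within 1.3 kcal/mol of the barrier at ωB97M-V/def2-TZVP; on a next step of the class allow for as much. For this step the sum is 23.0 kcal/mol and the barrier at ωB97M-V/def2-TZVP 22.2 kcal/mol: 0.8 kcal/mol apart, within the allowance.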